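A: The forecaster saw the two drawn structures, the list of bonds that change, the level and the medium. It saw no number of the calculation.

B: What do the structures show by themselves?

A: The reactant is `C[C@H:8](/[C:9](N)=[NH+:1]\[CH2-:6])[CH2:7]O`. C6 carries a formal negative charge and its neighbour N1 a formal positive one. C7 bears the hydroxyl group and is bonded to C8, which bears a methyl group. C9 bears the amino group. The product is `C/[CH:8]=[C:9](\N)[NH:1][CH2:6][CH2:7]O`, drawn with no formal charges.

B: So what must change between the two drawings?

A: C7-C6 forms and C7-C8 breaks. C9-C8 rises to a double bond, and C9-N1 drops to a single bond. The reacting atoms C7, C8, C9, N1 and C6 form a ring of five.

B: How did the forecaster reason toward a barrier?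

A: The forecaster judged the charged reactant to be high in energy and the neutral product to be more stable. It reasoned that C8 would be a poor leaving group. It expected the ring of five to force a bent attack of C6 on C7, so the barrier should stay considerable in spite of the driving force. The forecaster thought that the amino group on C9 would bring the barrier down somewhat.

B: And the look of the transition state?

A: The forecaster reasoned that a strongly downhill step should have an early transition state. It expected C7-C8 to be stretched only a little, and it expected C7-C6 to be still long.

B: Now the calculation. What geometry does it give?

A: The saddle point shows C7-C6 at 2.59 Å and C7-C8 at 2.29 Å at the transition state.

B: And the bonding there?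

A: A word on definitions: the bond orders are of Wiberg's kind, in the IAO basis and the charges are IAO charges, at B3LYP-D3(BJ)/def2-SVP on the data set's geometries. The calculation gives C7-C6 with a bond order of 0.37 at the transition state and C7-C8 with a bond order of 0.42. The two bonds beside them in the ring appear as C6-N1 with a bond order of 1.29 and C9-C8 with a bond order of 1.38.

B: How far has each of the two come?

A: In shares of change: C7-C6 has made 37% of its change in bond order, and C7-C8 has made 57% of its change in bond order. As a mean, on average the two forming and breaking bonds stand at 47% of their change in bond order.

B: Before the energies, what is the convention?

A: For what comes next, the level is B3LYP-D3/TZVP in the gas phase and the energies are given in electronic energy, unless something else is named; a barrier is counted from the reactant as the data set optimised it on its own. The RGD1 data set gives the energies, at B3LYP-D3/TZVP; ours, on the set's geometries, are the bond orders and charges, at B3LYP-D3(BJ)/def2-SVP; the set assigned the saddle point to this reaction with a trained classifier, and it reports no path followed from it at a DFT level.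

B: How high is the climb?

A: The calculation gives a barrier in electronic energy at B3LYP-D3/TZVP in the gas phase (above the reactant as the data set optimised it on its own) that comes to 43.1 kcal/mol.

B: And the balance between the two sides?

A: The calculation gives a reaction energy in electronic energy at B3LYP-D3/TZVP in the gas phase (between the molecules of the two sides, each as the data set optimised it on its own) that comes to -32.5 kcal/mol. For the way back it gives a reverse barrier of 75.5 kcal/mol in electronic energy at B3LYP-D3/TZVP in the gas phase (above the product as the data set optimised it on its own).

B: Then the verdicts, item by item. The barrier?

A: On the barrier: the blind forecast of 27.0 kcal/mol for the barrier in electronic energy at B3LYP-D3/TZVP in the gas phase (above the reactant as the data set optimised it on its own) was 16.1 kcal/mol too low.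

B: The forming bond?

A: On its length: the blind forecast of 2.30 Å for C7-C6 at the transition state was 0.29 Å too short.

B: The breaking bond?

A: On its length: the forecast of 2.10 Å for C7-C8 was 0.19 Å too short.

B: And the position of the saddle point?

A: On that: the blind forecast that the transition state would be early does not hold: the saddle point is central.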